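Take the fragmentation `C[CH2:7][C:4](O)(O)[NH2:6]>>O[C:4](O)=[NH:6].C[CH3:7]`, in which one molecule falls apart into two. How high is the barrier, and which of C4-C7 and C7-H6 is further along at the transition state? On the convention for the answer: barriers are counted from the reactant as the data set optimised it on its own; unless something else is named they are given in electronic energy, in the gas phase, at B3LYP-D3/TZVP. The energies are the RGD1 data set's own, at B3LYP-D3/TZVP; the set assigned the saddle point to this reaction with a trained classifier and reports no path followed from it at a DFT level; bond orders and charges are ours, at B3LYP-D3(BJ)/def2-SVP on the data set's geometries.

Begin with the drawn structures. In the reactant `C[CH2:7][C:4]([NH2:6])(O)O`, the carbon C4 carries two hydroxyl groups, the amino nitrogen N6 and the ethyl group, which is attached through its methylene carbon C7. H6 is one of the hydrogens on N6. On the product side stand `[NH:6]=[C:4](O)O` and ethane, `C[CH3:7]`. Ethane holds C7 and H6, so C7-H6 forms. The carbon framework splits where C4-C7 breaks, and the nitrogen gives up its hydrogen where N6-H6 breaks. What remains around C4 is drawn with a double bond to nitrogen: C4-N6 rises to a double bond.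

What kind of transition state does that bookkeeping demand? The atoms C4, N6, H6 and C7 are tied to each other by the four changing bonds, so they close a ring of four atoms at the saddle point.

How do the three forming and breaking bonds look inside that ring? The calculation gives lengths of 1.59 Å for C7-H6 and 1.23 Å for N6-H6 and 2.37 Å for C4-C7 at the transition state.

How much bonding goes with those distances? For what follows, the charges are IAO charges and the bond orders are of Wiberg's kind, in the IAO basis, at B3LYP-D3(BJ)/def2-SVP on the data set's geometries. The calculation gives a C4-C7 bond order of 0.22 at the transition state and a C7-H6 bond order of 0.27. Measured against what each bond has to do between reactant and product, C4-C7 stands at 78% of its change in bond order, and C7-H6 stands at 28% of its change in bond order. On the pair the problem asks about, C4-C7 is further along than C7-H6 at the transition state.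

With the ethyl carbon held by such bond orders on both sides, where does the charge sit? The calculation puts a charge of -0.60 e on C7 at the transition state and a charge of 0.63 e on C4.

How high is the climb to this four-membered ring? The calculation gives a barrier of 94.3 kcal/mol in electronic energy at B3LYP-D3/TZVP in the gas phase (above the reactant as the data set optimised it on its own).

Where do the two products stand in energy? The calculation gives a reaction energy of 16.7 kcal/mol in electronic energy at B3LYP-D3/TZVP in the gas phase (between the molecules of the two sides, each as the data set optimised it on its own).

What does the way back cost, with ethane adding to the imine carbon? The calculation gives a 77.6 kcal/mol reverse barrier in electronic energy at B3LYP-D3/TZVP in the gas phase (above the separate products, each as the data set optimised it on its own).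

Answer: a barrier of 94.3 kcal/mol in electronic energy at B3LYP-D3/TZVP in the gas phase (above the reactant as the data set optimised it on its own); C4-C7 further along than C7-H6 at the transition state.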